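The task is to follow the step `C[N:8]=[N+:4]=[N-:1].COC(=O)CC[C:9]#[CH:6]>>COC(=O)CC[c:9]1[n:8](C)[n:4][n:1][cH:6]1` from its reactant end to its product end, and to state how high its barrier stands and where its transition state lies.

At the reactant end the partners are the azide `C[N:8]=[N+:4]=[N-:1]` and the alkyne `COC(=O)CC[C:9]#[CH:6]`. In the azide, a chain of three nitrogens runs from N8, which carries the methyl group, through N4, with its formal positive charge, to N1, with its formal negative charge. In the alkyne, C6 is the terminal carbon and carries the hydrogen, and C9 is the inner carbon of the triple bond. C9 carries a chain of two methylene groups that ends in the methyl ester group.

As drawn, from left to right, this step is a 1,3-dipolar cycloaddition of an azide to an alkyne.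

The drawn product `COC(=O)CC[c:9]1[n:8](C)[n:4][n:1][cH:6]1` tells which atoms meet. Two bonds form: N8-C9 and N1-C6. N8 keeps its methyl group, C9 keeps its ester chain, and C6 keeps its hydrogen. N4 forms no new bond to carbon. The product has a ring of five atoms, three nitrogens and two carbons, and the ester group stands outside this ring. In that ring, N8-N4, N4-N1 and C9-C6 are the three bonds that join atoms already bonded in the partners.

What follows is electronic energy at B3LYP-D3(BJ)/def2-SVP in the gas phase, with each barrier counted from the complex of the two partners, wherever nothing else is named. Bond orders are Wiberg bond orders in the IAO basis.

What do the atom pairs N8 with C9 and N1 with C6 show at a point on the path? At 26% of the stretch of the path in which the bonds change, the electronic energy at B3LYP-D3(BJ)/def2-SVP in the gas phase is 19.7 kcal/mol above the complex of the two partners, with N8-C9 at 2.25 Å (bond order 0.22), N1-C6 at 2.17 Å (0.28).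

How high is the barrier? The calculation finds a barrier that comes to 19.9 kcal/mol above the complex of the two partners, in electronic energy at B3LYP-D3(BJ)/def2-SVP in the gas phase. Right beside it stands a barrier that comes to 24.0 kcal/mol above the complex of the two partners, in electronic energy at ωB97M-V/def2-TZVP//B3LYP-D3(BJ)/def2-SVP in the gas phase.

Where does the transition state lie? 29% of the stretch of the path in which the bonds change lies before the transition state. Judged by how far the bond changes have come at the transition state, 22% on average (under 40% early, over 60% late), the transition state is early; the per cent of the stretch says where it lies on the way, which is another measure. The path runs in one stage.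

How do N8-C9 and N1-C6 stand on the product side of the transition state? At 75% of the stretch of the path in which the bonds change, the electronic energy at B3LYP-D3(BJ)/def2-SVP in the gas phase is 22.6 kcal/mol below the complex of the two partners, with N8-C9 at 1.74 Å (bond order 0.88), N1-C6 at 1.58 Å (1.04). The path goes on beyond the point at 75% of that stretch: the energy there is still 47.6 kcal/mol above the minimum at the product end of the path. The calculation gives a reaction energy that comes to -70.2 kcal/mol between the minima at the two ends of the path, in electronic energy at B3LYP-D3(BJ)/def2-SVP in the gas phase.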